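`COC(=O)[N-:6][N+:7](C)=[CH2:4].O=C(C(F)(F)F)[CH:1]=[CH2:9]`

We change one thing on this board: the group on C1 of the alkene, trifluoroacetyl in one member and cyclopropyl in the other. We write the two alkenes side by side, `C=CC(=O)C(F)(F)F` and `C=CC1CC1`, and both meet the same partner, `[CH2:4]=[N+:7](C)[N-:6]C(=O)OC`. That partner carries a formal negative charge on N6 and a formal positive charge on N7, with N7 double-bonded to C4. The trifluoroacetyl member, drawn whole with its labels, is `COC(=O)[N-:6][N+:7](C)=[CH2:4].O=C(C(F)(F)F)[CH:1]=[CH2:9]>>COC(=O)[N:6]1[N:7](C)[CH2:4][CH2:9][C@H:1]1C(=O)C(F)(F)F`. Reading across the arrow, we see that C4-C9 forms and N6-C1 forms, while C4-N7 and C9-C1 each drop to a single bond. The drawn product holds a five-membered ring. The varied group stands directly on C1, an atom that gains a bond in this step, and C9 is its neighbour in the alkene.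

So we have three things to ask. What does the swap do to the barrier? How do the two new bonds stand at each transition state? And where does each step end?

Let us fix our terms: what follows is electronic energy at ωB97M-V/def2-TZVP on geometries from B3LYP-D3(BJ)/def2-SVP in the gas phase, with each barrier counted from the separated molecules, wherever nothing else is named. Now the barrier itself. From the cyclopropyl member to the trifluoroacetyl member the barrier in electronic energy above the separated molecules at ωB97M-V/def2-TZVP//B3LYP-D3(BJ)/def2-SVP in the gas phase goes down by 8.1 kcal/mol, from 8.0 kcal/mol to -0.1 kcal/mol.

Next we turn to the transition states. The calculation has an exo shape in each member, and the trifluoroacetyl member is s-cis. The bond orders are of Wiberg's kind, in the IAO basis, at B3LYP-D3(BJ)/def2-SVP. The group sits on C1, and the bond to ask about is N6-C1, the one that forms on that very atom, and then C4-C9 on the neighbouring carbon. Setting these two against each other, at the transition state of the trifluoroacetyl member, C4-C9 is further along than N6-C1. Across the pair, the two members are about the same in the mean share of their change in bond order that the two forming bonds have made, the share of its change in bond order that C4-C9 has made and the share of its change in bond order that N6-C1 has made, all at the transition state. As for the place of the saddle point on the path, the transition state is early in both members.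

How evenly do the two new bonds change in each member? The synchronicity at the transition state of the cyclopropyl member, 0.76, is larger than that at the transition state of the trifluoroacetyl member, 0.63.

We move to the far side of the arrow. The cyclopropyl member has a reaction energy for the cyclopropyl member of -52.7 kcal/mol in electronic energy between the separate, relaxed molecules of the two sides at ωB97M-V/def2-TZVP//B3LYP-D3(BJ)/def2-SVP in the gas phase. The trifluoroacetyl member has a reaction energy for the trifluoroacetyl member of -51.7 kcal/mol in electronic energy between the separate, relaxed molecules of the two sides at ωB97M-V/def2-TZVP//B3LYP-D3(BJ)/def2-SVP in the gas phase.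

One last pair of barriers goes on the board beside the earlier pair, and here the barrier in electronic energy above the separated molecules at B3LYP-D3(BJ)/def2-SVP in the gas phase for the trifluoroacetyl member, -7.5 kcal/mol, is lower than that for the cyclopropyl member, 1.7 kcal/mol.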